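We begin with what the forecaster has in front of it. It sees no number from the calculation: no energy, no length, no charge. It does see the two structures, the bonds that change, the level, the medium and the question put to it. So let us draw the step as it saw it: `C1COC([CH2:8]/[CH:11]=[CH:1]\[CH:7]=[CH:9]/[CH:3]=[CH2:5])O1>>C1COC(\[CH:8]=[CH:11]/[CH:1]=[CH:7]\[CH:9]=[CH:3]/[CH3:5])O1`. The step drawn here, read from left to right, is a [1,7]-sigmatropic hydrogen shift.

Let us read the drawing. On the left, C8 is a saturated carbon that holds H8. It links a five-membered ring with two oxygens to a chain of three double bonds, C11-C1, C7-C9 and C3-C5, and the chain stops at the methylene end C5. On the right, the former H8 sits on C5, and the double bonds are C8-C11, C1-C7 and C9-C3. H8-C5 forms and H8-C8 breaks.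

The forecaster pictured the chain coiling into a helix that would bring C8 and C5 close. It reasoned that the arrangement of the double bonds would already hold the two ends near each other, so the coiling should cost little. The forecaster argued that the bond reorganisation would still cost energy. The forecaster judged the barrier from those two costs. The forecaster reasoned that a hydrogen moving between two carbons of comparable type would travel a nearly symmetric path. It expected the hydrogen roughly midway. The forecaster thought the step slightly exothermic, so H8-C8 should be a little shorter than H8-C5. The forecaster concluded that the transition state would be central.

Now we take up the calculation. The saddle point between our two structures has a single imaginary frequency of 1426i cm-1. The path has a single stage.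

How high is the climb? Barriers are counted from the reactant at its lowest located minimum; unless something else is named they are given in electronic energy, in the gas phase, at ωB97M-V/def2-TZVP//B3LYP-D3(BJ)/def2-SVP. Keeping the structures of the saddle point and of the minima on both sides as B3LYP-D3(BJ)/def2-SVP gave them, the barrier in electronic energy above the reactant at its lowest located minimum in the gas phase is 24.8 kcal/mol at B3LYP-D3(BJ)/def2-SVP, 28.7 kcal/mol at M06-2X/6-31G(d), 29.7 kcal/mol at M06-2X/def2-TZVP, 28.9 kcal/mol at ωB97X-D/def2-TZVP and 30.9 kcal/mol at ωB97M-V/def2-TZVP. The blind forecast of 24.0 kcal/mol for the barrier in electronic energy above the reactant at its lowest located minimum at ωB97M-V/def2-TZVP//B3LYP-D3(BJ)/def2-SVP in the gas phase lies 6.9 kcal/mol under the calculated value.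

Does the surrounding medium move that barrier? Going from the gas phase to the SMD (solvation model based on density) continuum model of acetonitrile at B3LYP-D3(BJ)/def2-SVP, in electronic energy, moves the barrier, counted from the reactant at its lowest located minimum, by 0.1 kcal/mol, which counts as about the same. Going from the gas phase to the SMD (solvation model based on density) continuum model of toluene at B3LYP-D3(BJ)/def2-SVP, in electronic energy, moves the barrier, counted from the reactant at its lowest located minimum, by 0.2 kcal/mol, which counts as about the same. Comparing the two ends of the step, we have a 2.3 kcal/mol reaction energy in electronic energy between the separate, relaxed molecules of the two sides at ωB97M-V/def2-TZVP//B3LYP-D3(BJ)/def2-SVP in the gas phase.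

Now we follow the hydrogen. It sets out from C8, with H8-C8 at 1.10 Å at the reactant end of the path. Once it is in flight, the optimised structure has H8-C8 at 1.38 Å at the transition state. The forecast of 1.40 Å for H8-C8 is 0.02 Å longer than the calculated value and counts as a hit.

On the receiving carbon we find H8-C5 at 1.35 Å. The forecast of 1.46 Å for H8-C5 is 0.11 Å longer than the calculated value. The new bond ends up with H8-C5 at 1.10 Å at the product end of the path. H8-C5 at the transition state, 1.35 Å, and H8-C8, 1.38 Å, are about the same.

Next we look at the bonding along the whole chain. By bond order is meant the Wiberg bond order in the IAO basis, by charge the IAO charge, at B3LYP-D3(BJ)/def2-SVP. The two bonds to the hydrogen come with H8-C8 with a bond order of 0.43 at the transition state and H8-C5 with a bond order of 0.47. The chain bonds drawn single on the left show C8-C11 with a bond order of 1.32, C1-C7 with a bond order of 1.40 and C9-C3 with a bond order of 1.45. Those drawn double on the left show C11-C1 with a bond order of 1.47, C7-C9 with a bond order of 1.42 and C3-C5 with a bond order of 1.36.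

On the carbon that gives up the hydrogen we set C8 with a charge of -0.25 e at the reactant end of the path beside C8 with a charge of -0.20 e at the transition state. On the carbon that takes it up we set C5 with a charge of -0.28 e at the reactant end of the path beside C5 with a charge of -0.33 e at the transition state.

Now the motion itself. Of the stretching of the two forming and breaking bonds in the imaginary mode, H8-C5 makes up 48%, and of the stretching of the two forming and breaking bonds in the imaginary mode, H8-C8 makes up 52%.

How far have the two bonds travelled? H8-C8 has made 54% of its change in bond order at the transition state, and H8-C5 has made 50% of its change in bond order. The two forming and breaking bonds have made 52% of their change in bond order on average. The blind forecast that the transition state would be central holds: this is a central transition state.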